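I read the labels off the drawing: `N#C[C:1](=[CH2:2])[CH-:4][N+:8]#[C:9]c1ccccc1>>N#C[C:1]1=[CH:4][N:8]=[C:9](c2ccccc2)[CH2:2]1`. One bond has to be made, C9-C2. It joins the methylene end of the vinyl unit to the carbon that bears the phenyl group. The drawing shows no bond that breaks outright. The rest is a shift of drawn bonds. C1-C2 drops to a single bond. C4-C1 rises to a double bond. C9-N8 goes from triple in the reactant to double in the product. I check the substituents next. The cyano group stays on C1. The phenyl group stays on C9. C2 keeps its two hydrogens, and C4 keeps its one. The reactant carries a negative charge on C4 and a positive charge on N8. The product carries neither. The new ring runs through C1, C4, N8, C9 and C2, then back to C1.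

As drawn, from left to right, this step is a 1,5-electrocyclisation of a C-vinyl nitrile ylide.

Now I put down what is open. How high is the saddle point between these two structures? Is that height one number, or does it move with the method applied to the same geometries? Where does the path end?

I fix the convention before I quote anything. Unless something else is named, an energy here is an electronic energy at ωB97M-V/def2-TZVP on geometries from B3LYP-D3(BJ)/def2-SVP in the gas phase and a barrier is counted from the reactant at its lowest located minimum. On that convention the step has an 8.6 kcal/mol barrier above the reactant at its lowest located minimum, in electronic energy at ωB97M-V/def2-TZVP//B3LYP-D3(BJ)/def2-SVP in the gas phase.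

That is one value for one saddle point. Now I hold the structures fixed and vary only the method behind the energy. One set of structures, the saddle point and the minima on both sides as optimised at B3LYP-D3(BJ)/def2-SVP, gives a barrier in electronic energy above the reactant at its lowest located minimum in the gas phase of 10.7 kcal/mol at B3LYP-D3(BJ)/def2-SVP, 9.3 kcal/mol at B3LYP-D3(BJ)/6-31G(d), 10.5 kcal/mol at M06-2X/6-31G(d), 9.9 kcal/mol at ωB97X-D/6-311+G(d,p) and 8.6 kcal/mol at ωB97M-V/def2-TZVP.

I want each value set against the level that produced the geometries. I take these comparisons one at a time. In electronic energy in the gas phase, the change from B3LYP-D3(BJ)/def2-SVP to B3LYP-D3(BJ)/6-31G(d)//B3LYP-D3(BJ)/def2-SVP lowers the barrier, counted from the reactant at its lowest located minimum, by 1.4 kcal/mol. Next, in electronic energy in the gas phase, the change from B3LYP-D3(BJ)/def2-SVP to M06-2X/6-31G(d)//B3LYP-D3(BJ)/def2-SVP moves the barrier, counted from the reactant at its lowest located minimum, by 0.2 kcal/mol: the two values count as about the same. And the third comparison: in electronic energy in the gas phase, the change from B3LYP-D3(BJ)/def2-SVP to ωB97X-D/6-311+G(d,p)//B3LYP-D3(BJ)/def2-SVP moves the barrier, counted from the reactant at its lowest located minimum, by 0.8 kcal/mol: the two values count as about the same.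

That settles the second question. I turn to the end of the path, with the reactant and the product as its two minima.

The step has a reaction energy that comes to -53.2 kcal/mol between the minima at the two ends of the path, in electronic energy at ωB97M-V/def2-TZVP//B3LYP-D3(BJ)/def2-SVP in the gas phase.

The step also has a reaction energy that comes to -46.2 kcal/mol between the minima at the two ends of the path, in electronic energy at B3LYP-D3(BJ)/def2-SVP in the gas phase.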